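`O=[C:3]1[CH:1]=[CH:2][C@H:8]1c1ccco1`

Study notes, the furan-substituted cyclobutenone. The reactant is a four-membered carbon ring holding a carbonyl group, one ring double bond and one ring carbon with a furan substituent. Now with labels. C3 is the carbonyl carbon, and the oxygen is the one group it carries. C8 is its ring neighbour across C3-C8, and it carries one hydrogen and the furan ring, attached through the furan carbon next to the furan oxygen. C1 is bonded to C3, C2 is bonded to C8, each of these two carries one hydrogen, and the ring double bond joins them. The reaction with those labels: `O=[C:3]1[CH:1]=[CH:2][C@H:8]1c1ccco1>>O=[C:3]=[CH:1]/[CH:2]=[CH:8]/c1ccco1`. As drawn, from left to right, this step is an electrocyclic ring opening of a cyclobutenone to a vinylketene.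

Compare the two sides atom by atom. C3-C8 breaks. C3-C1 rises to a double bond. C2-C8 rises to a double bond. C1-C2 drops to a single bond. On the right side C3 holds its oxygen and C1 by two double bonds, and the furan ring is still attached to C8, now at one end of an open chain of four carbons. C8 is drawn as a stereocentre on the left and as a double-bond carbon on the right. The furan ring is drawn the same on both sides. The drawing leaves open where the transition state stands on the path and what it costs.

What follows is electronic energy at B3LYP-D3(BJ)/def2-SVP in the gas phase, with each barrier counted from the minimum at the reactant end of the path, wherever nothing else is named. As for the bonds, by bond order is meant the Wiberg bond order in the IAO basis, by charge the IAO charge. Along the path the bonds change in one stage.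

The bond to watch is C3-C8, the ring bond between the carbonyl carbon and the furan-bearing carbon. 2% into the stretch of the path in which the bonds change, the electronic energy at B3LYP-D3(BJ)/def2-SVP in the gas phase stands at 4.6 kcal/mol above the minimum at the reactant end of the path; C3-C8 is 1.67 Å long (bond order 0.82).

Where does the transition state lie? The transition state lies at 59% of the stretch of the path in which the bonds change. How high is the barrier? The climb comes out as a barrier of 17.8 kcal/mol in electronic energy above the minimum at the reactant end of the path at B3LYP-D3(BJ)/def2-SVP in the gas phase. Beside it stands a barrier of 22.8 kcal/mol in electronic energy above the minimum at the reactant end of the path at ωB97M-V/def2-TZVP//B3LYP-D3(BJ)/def2-SVP in the gas phase. How far has the bond change come at the transition state? Judged by how far the bond change has come at the transition state, 56% (under 40% early, over 60% late), the transition state is central; the per cent of the stretch says where it lies on the way, which is another measure. Where on the path is the change in C3-C8 midway? C3-C8 reaches half of its change at 55% of the stretch of the path in which the bonds change.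

Look once more at C3-C8, between the carbonyl carbon and the furan-bearing carbon. 74% into the stretch of the path in which the bonds change, the electronic energy at B3LYP-D3(BJ)/def2-SVP in the gas phase stands at 14.8 kcal/mol above the minimum at the reactant end of the path; C3-C8 is 2.24 Å long (bond order 0.24). The point at 74% of that stretch is not the path's end: its energy stands 25.9 kcal/mol above the minimum at the product end of the path. The step comes out with a reaction energy of -11.1 kcal/mol in electronic energy between the minima at the two ends of the path at B3LYP-D3(BJ)/def2-SVP in the gas phase.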